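Question: which bonds change between the labelled atoms of `C[N:3](C)[CH2:8][C:7](C)(C)[O:6]N>>C[N:3](C)[C:7](C)(C)[CH2:8][O:6]N`, and how far, and in which direction, is the barrier of this step corrected?

As drawn, the methylene carbon C8 carries the dimethylamino group through N3, and its neighbour C7 has no hydrogen and bears two methyl groups and O6, whose other bond goes to an amino group. This step is classed by the bonds that change in it: a carbon-nitrogen bond forms, a carbon-oxygen bond forms, a carbon-nitrogen bond breaks and a carbon-oxygen bond breaks; the other members are steps that start from one molecule, taken from two public data sets and computed anew, that share this pattern. The sorting looks at the changing bonds and at which of them share an atom, at nothing beyond in the molecule; the members hold up to 9 non-hydrogen atoms.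

Reactant and product hold the same atoms in a different order, so the step turns one neutral molecule into an isomer of it, and no drawn atom bears a formal charge. The two heteroatoms exchange their carbons. C8-N3 breaks and C7-O6 breaks; C7-N3 forms and C8-O6 forms. All four bonds run among the reacting atoms N3, O6, C7 and C8, which form a ring of four atoms at the saddle point. N3 bears no hydrogen in the reactant, and the nitrogen on O6 bears two. New in the product `C[N:3](C)[C:7](C)(C)[CH2:8][O:6]N` are a carbon bearing the dimethylamino group and two methyl groups, C7, and a methylene carbon, C8, bearing O6 and its amino group.

Both barriers count from the minimum at the reactant end of the path, at B3LYP-D3(BJ)/def2-SVP, with geometries and harmonic frequencies of that level, as an ideal gas at 298.15 K and 1 atm; in this class one molecule passes through the saddle point. Three terms lead from the electronic barrier to the free energy of activation: zero-point energy, thermal enthalpy, and minus the temperature times the entropy, each as a change. -3.9 kcal/mol: that is the correction of this step, whose barrier is 81.2 kcal/mol in electronic energy and 77.3 kcal/mol in free energy. By itself the entropy term is -0.9 kcal/mol: on one molecule's way to the saddle point, translation and nearly all rotation stay as they were. Counted over 104 of the class's steps, the correction has a median of -4.1 kcal/mol; the middle four fifths reach from -5.5 kcal/mol to -2.4 kcal/mol; the step told here lies inside that range. A margin of 1.7 kcal/mol around the electronic barrier less 4.1 kcal/mol took in at least four in five of these steps: keep it for a further step. For this step the median correction gives 77.1 kcal/mol, the computed barrier 77.3 kcal/mol: a gap of 0.2 kcal/mol, inside the margin.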